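`CC(C)(C)[C:5]([S:2][CH2:3][CH:6]=[CH2:1])=[CH2:8]`

Begin with what stays the same in both reactions. S2 is bonded to C3, the end of a three-carbon chain C3, C6, C1 with its double bond between C6 and C1. S2 is also bonded to C5, which is double-bonded to C8. In both reactions C8-C1 forms and S2-C3 breaks, while C5-S2 rises to a double bond and C8-C5 drops to a single bond. The chain's double bond moves from C6-C1 to C3-C6. Walk round from S2 through C3, C6, C1 and C8 to C5 and you have counted the reacting atoms: in both transition states they form a ring of six atoms, a chair.

What is changed? One group on C5: tert-butyl in `[CH2:1]=[CH:6][CH2:3][S:2][C:5](=[CH2:8])C(C)(C)C`, hydroxymethyl in `[CH2:1]=[CH:6][CH2:3][S:2][C:5](=[CH2:8])CO`. Where does that put the group? On a reacting atom. No bond to C5 forms or breaks, yet two of its bonds change order, and its neighbours S2 and C8 are the atoms where the breaking and forming bonds sit.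

You now have three open questions. What does this one change do to the barrier? How far have the bonds come at each transition state? Where does each reaction end?

Take the barrier. Unless something else is named, an energy here is an electronic energy at ωB97M-V/def2-TZVP on geometries from B3LYP-D3(BJ)/def2-SVP in the gas phase, and a barrier is counted from the reactant at its lowest located minimum. In the calculation, from the tert-butyl member to the hydroxymethyl member the barrier in electronic energy above the reactant at its lowest located minimum at ωB97M-V/def2-TZVP//B3LYP-D3(BJ)/def2-SVP in the gas phase goes down by 2.6 kcal/mol, from 25.9 kcal/mol to 23.3 kcal/mol.

Now look at the two transition states. Charges are IAO charges and bond orders are Wiberg bond orders in the IAO basis, at B3LYP-D3(BJ)/def2-SVP. Start with C8-C1, the bond that forms at a neighbour of C5, then go on to S2-C3, the bond that breaks at the other neighbour. How far have these two come, what charge sits on C8, S2, C3 and C1, and how evenly do the bonds change? Set side by side, the two members are about the same in the mean share of their change in bond order that the two forming and breaking bonds have made, the charge on C8, the charge on S2, the charge on C3, the charge on C1 and the synchronicity, all at the transition state. And where does the saddle point stand between reactant and product? The transition state is central in both members.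

Next, the end of the step. Each product, `[CH2:3]=[CH:6][CH2:1][CH2:8][C:5](=[S:2])C(C)(C)C` and `[CH2:3]=[CH:6][CH2:1][CH2:8][C:5](=[S:2])CO`, carries a double bond between C5 and S2 and a terminal double bond between C3 and C6. How do the two ends compare? The reaction energy in electronic energy between the separate, relaxed molecules of the two sides at ωB97M-V/def2-TZVP//B3LYP-D3(BJ)/def2-SVP in the gas phase for the hydroxymethyl member, -7.7 kcal/mol, is lower than that for the tert-butyl member, -4.3 kcal/mol.

Return to the two barriers for a last look. The barrier in electronic energy above the reactant at its lowest located minimum at B3LYP-D3(BJ)/def2-SVP in the gas phase for the hydroxymethyl member, 16.3 kcal/mol, is lower than that for the tert-butyl member, 18.9 kcal/mol.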